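`C[C:8](N)([OH:1])[C:4](C)(C)[C:6](=O)O`

Two bonds have to break, C4-C6 and C8-O1, and one new bond, C6-O1, has to form. The reactant `C[C:8](N)([OH:1])[C:4](C)(C)[C:6](=O)O` carries on C8 a methyl group, an amino group and the hydroxyl oxygen O1. Its neighbour C4 bears two methyl groups and the carboxyl carbon C6. The hydroxyl group therefore has to leave C8 and arrive at C6, while C6 detaches from C4. In the drawn structures the bond C8-C4 rises to a double bond, which leaves the enamine `CC(C)=C(C)N`. The carboxyl carbon, now holding O1 as a further hydroxyl group, departs as carbonic acid, `O=C(O)O`. The whole change reads `C[C:8](N)([OH:1])[C:4](C)(C)[C:6](=O)O>>C[C:8](N)=[C:4](C)C.O=[C:6](O)[OH:1]`. All four changing bonds connect the atoms O1, C8, C4 and C6, and at the saddle point these reacting atoms form a ring of four atoms.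

The saddle point and the minima on both sides of it were optimised at B3LYP-D3(BJ)/def2-SVP in the gas phase; every other level enters as a single point on those structures. How high is the barrier of this step at the level of the geometry? What does each of the other levels give for the same saddle point? A convention is needed for all energies of this paragraph: barriers are counted from the minimum at the reactant end of the path; unless something else is named they are given in electronic energy, in the gas phase, at B3LYP-D3(BJ)/def2-SVP.

For the climb from the reactant minimum to the four-membered arrangement, the calculation finds a barrier in electronic energy above the minimum at the reactant end of the path at B3LYP-D3(BJ)/def2-SVP in the gas phase that comes to 40.8 kcal/mol. Leaving out the dispersion term yields a barrier in electronic energy above the minimum at the reactant end of the path at B3LYP/def2-SVP//B3LYP-D3(BJ)/def2-SVP in the gas phase that comes to 40.8 kcal/mol. The third level returns a barrier in electronic energy above the minimum at the reactant end of the path at ωB97M-V/def2-TZVP//B3LYP-D3(BJ)/def2-SVP in the gas phase that comes to 42.2 kcal/mol.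

The energy of the step between its two end points is a separate question. At the level of the geometry the products come out with a reaction energy of 4.8 kcal/mol in electronic energy between the minima at the two ends of the path at B3LYP-D3(BJ)/def2-SVP in the gas phase. The variant lacking the dispersion term has a reaction energy of 2.6 kcal/mol in electronic energy between the minima at the two ends of the path at B3LYP/def2-SVP//B3LYP-D3(BJ)/def2-SVP in the gas phase. The single points at the third level lead to a reaction energy of 8.5 kcal/mol in electronic energy between the minima at the two ends of the path at ωB97M-V/def2-TZVP//B3LYP-D3(BJ)/def2-SVP in the gas phase.

There remain the shifts of the barrier against the level of the geometry. As for dispersion, at B3LYP-D3(BJ)/def2-SVP, in electronic energy, the D3(BJ) dispersion term moves the barrier, counted from the minimum at the reactant end of the path, by 0.1 kcal/mol, which counts as about the same. As for the third level, set against B3LYP-D3(BJ)/def2-SVP, ωB97M-V/def2-TZVP//B3LYP-D3(BJ)/def2-SVP raises the barrier, counted from the minimum at the reactant end of the path, by 1.3 kcal/mol, both in electronic energy in the gas phase.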